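Both sides of this step keep the arene and the chelating ligand on ruthenium and the same substrate ring, with its ether oxygen, fused benzene ring and amino group. The step runs as follows: `N[C@@H]1COc2ccccc2C[C:2]1=[O:1].[RuH:6]<-1<-2<-3<-4<-5<-6(<-[cH]7[cH]6[cH]5[cH]4[cH]2[cH]73)[N](CC[NH2:3]1)S(=O)(C)=O>>N[C@@H]1COc2ccccc2C[C@H:2]1[OH:1].[Ru:6]<-1<-2<-3<-4<-56([NH:3]CC[N]6S(C)(=O)=O)<-[cH]6[cH]1[cH]2[cH]3[cH]4[cH]56`

Both energies and geometries rest on the neural network potential OrbMol v2. An arrow in the drawing marks a ligand atom that lends electrons to the metal, and neighbouring carbons with arrows are held side-on as one unit. At the start Ru6 bears benzene and a mesylated ethylenediamine. Besides these, Ru6 holds the hydride H6, N3 holds the proton H3, and C2 is the ketone carbon, double-bonded to O1. The step is a transfer of two hydrogens, one from ruthenium and one from nitrogen, to a carbonyl group. As drawn, C2-H6 and O1-H3 form while Ru6-H6 and N3-H3 break. At the start and at the end the two drawn molecules lie together as one complex.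

The forecaster was given the drawing, the kind of step, the method and a note on the starting form, and no number. The forecaster reasoned that benzene donated less to the metal than a ring bearing methyl groups, and that the sulfonyl group drew density from ruthenium, which left H6 only moderately rich in electrons. It judged that the same sulfonyl group made H3 more acidic, letting N3-H3 grip O1 early and polarise the carbonyl before the hydride moved. It judged the ketone an ordinary dialkyl type, with C2 made somewhat more electrophilic by the neighbouring amino-bearing carbon, and it expected the free amine to help hold the partner. It expected one concerted, asynchronous, cyclic passage, with the hydride leading and the proton following largely after the saddle point. It reasoned that a hydrogen-bonded start left only a modest climb. It weighed the bonds traded and judged the step slightly downhill, with the unsaturated metal amide stabilised by donation from the ring and nitrogen, and the alcohol still hydrogen-bonded to it. It expected the hydride to be stretched only modestly from Ru6 at the saddle, and still far from C2.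

OrbMol v2 approximates ωB97M-V/def2-TZVPD; a small network trained at this level on like steps corrected the electronic energies. The electronic energies contain no zero-point energy, while a hydrogen moves in this step. The scale is gas-phase electronic energy, from the first minimum. The step faces an activation barrier of 16.0 kcal/mol and a barrier of 12.4 kcal/mol for the way back. Just one starting conformer and arrangement of the partners was followed. The end lies 3.6 kcal/mol above the start. On the barrier the forecaster gave 10.0 kcal/mol, which is 6.0 kcal/mol too low. The guess for end minus start, -1.0 kcal/mol, ended up 4.6 kcal/mol too low.

Take the hydride. C2-H6 is 1.22 Å at the saddle. The guess for C2-H6 at the saddle, 1.52 Å, ended up 0.30 Å too long. Ru6-H6 is 1.88 Å at the transition state. On Ru6-H6 at the saddle point the forecaster offered 1.72 Å, which is 0.16 Å too short. Now the proton. O1-H3 comes to 1.34 Å at the transition state, and N3-H3 stands at 1.17 Å at the saddle. The hydride still bridges metal and carbon at the saddle point, nearer to carbon, while the proton is on the move. The atoms around these hydrogens complete the picture. O1-C2 stands at 1.33 Å at the transition state, and Ru6-N3 comes to 2.09 Å at the saddle point. The angle Ru6-H6-C2 is 149° at the transition state, and the angle N3-H3-O1 is 164° at the saddle point. A stop on the way, at an ion pair in which only the hydride has moved, is not ruled out by this method, and it would mean a second saddle point. No bond lengths are given for the start and the end, as too few were checked. Just this step of the cycle was calculated.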